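Faced with `C/[N+:9]([CH2-:8])=[CH:3]\c1ccccc1.Br[C:1]#[CH:6]>>C[N:9]1[CH2:8][CH:6]=[C:1](Br)[C@@H:3]1c1ccccc1`, the forecaster thought at once of a very reactive nitrogen species adding across a triple bond to close a ring. As drawn, from left to right, this step is a 1,3-dipolar cycloaddition of an azomethine ylide to an alkyne. Partner A is `[CH2-:8]/[N+:9](C)=[CH:3]/c1ccccc1`, which bears C3, C8 and N9, and partner B is `[CH:6]#[C:1]Br`, which bears C1 and C6. N9 carries a methyl group and sits between C8, a bare methylene end, and C3, which bears the phenyl group. In partner B, bromine sits on C1 and hydrogen on C6. C3-C1 and C8-C6 are the two new bonds, and the product ring holds N9, C8, C6, C1 and C3.

The forecaster reasoned that forming two strong single bonds at the expense of one alkyne pi bond and the delocalised partner A would release a great deal of energy, and that the transition state should therefore sit early on the path. Partner A was expected to be the electron-rich side with a high-lying filled orbital, and partner B should be only a weak acceptor. The forecaster reasoned that the phenyl group on C3 would spread density into its ring, which would leave the biggest orbital coefficient on C8. On partner B the better acceptor coefficient was expected on C6, away from the bromine. C8-C6 should then be clearly the shorter bond at the saddle point, and C3-C1 should stay longer because phenyl and bromine would get in each other's way. For the barrier, the forecaster reasoned that a very reactive partner A would keep it down, while the weak activation of partner B and the lost conjugation at C3 would cost a little.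

Now the optimised structure. The saddle point on the way to the ring carries a single imaginary frequency of 234i cm-1. At the methylene end the calculation has a C8-C6 distance of 2.59 Å at the transition state. The forecast of 2.22 Å for C8-C6 proved 0.37 Å too short. The bond at the phenyl-bearing carbon comes in with a C3-C1 distance of 2.63 Å. The forecast of 2.48 Å for C3-C1 proved 0.15 Å too short, which counts as a hit. The ring closes out with a C8-C6 distance of 1.50 Å at the product end of the path and a C3-C1 distance of 1.51 Å.

On the orbitals of the two partners, the gap from the HOMO of partner A to the LUMO of partner B at B3LYP-D3(BJ)/def2-SVP, 4.3 eV, is smaller than the gap from the HOMO of partner B to the LUMO of partner A at B3LYP-D3(BJ)/def2-SVP, 6.3 eV.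

Then the energies. For these, unless something else is named, barriers are counted from the separated molecules and given in electronic energy with zero-point energy, in the gas phase, at ωB97M-V/def2-TZVP//B3LYP-D3(BJ)/def2-SVP. Across the whole step stands a -92.0 kcal/mol reaction energy in electronic energy with zero-point energy between the separate, relaxed molecules of the two sides at ωB97M-V/def2-TZVP//B3LYP-D3(BJ)/def2-SVP in the gas phase. As for the cost of reshaping the partners, the electronic distortion energy of partner B at B3LYP-D3(BJ)/def2-SVP in the gas phase, 5.6 kcal/mol, is larger than that of partner A, 2.4 kcal/mol. Against that cost stands an electronic interaction energy of -12.0 kcal/mol between the two distorted partners at the transition state at B3LYP-D3(BJ)/def2-SVP in the gas phase. The calculation finds a barrier that comes to 3.3 kcal/mol in electronic energy with zero-point energy above the complex of the two partners at ωB97M-V/def2-TZVP//B3LYP-D3(BJ)/def2-SVP in the gas phase. The second figure is a barrier that comes to -1.2 kcal/mol in electronic energy with zero-point energy above the separated molecules at ωB97M-V/def2-TZVP//B3LYP-D3(BJ)/def2-SVP in the gas phase, the blind forecast of 12.0 kcal/mol for the barrier in electronic energy with zero-point energy above the separated molecules at ωB97M-V/def2-TZVP//B3LYP-D3(BJ)/def2-SVP in the gas phase proved 13.2 kcal/mol too high. Counted from the separated molecules this barrier is negative: the two first bind to a complex 4.5 kcal/mol below them, and the saddle point still lies below where they started.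

How far along the path does the saddle point stand? By bond order is meant the Wiberg bond order in the IAO basis, by charge the IAO charge, at B3LYP-D3(BJ)/def2-SVP. The two new bonds there show C8-C6 with a bond order of 0.16 at the transition state and C3-C1 with a bond order of 0.14. The two forming bonds have made 14% of their change in bond order on average. The blind forecast that the transition state would be early holds: the saddle point is early.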